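Exam question: which bonds change, and between which labelled atoms, in `C[N:9]1[C:5](=O)[CH2:7][C@H:8]1CC#N>>C[N:9]=[C:5]=O.N#CC[CH:8]=[CH2:7]`?

The step drawn here, read from left to right, is a [2+2] cycloreversion of a beta-lactam to an alkene and an isocyanate.

C7-C5 and C8-N9 are the two bonds that break, and no bond has to form between atoms that are unbonded in the reactant. C7-C8 and N9-C5 are the other two bonds of the ring, and each rises to a double bond.

The reactant is a four-membered ring of N9, C5, C7 and C8, closed by four single bonds. N9 is the ring nitrogen and carries a methyl group. C5 is the carbonyl carbon, bonded to N9 and C7 and double-bonded to its oxygen, so N9-C5 is the amide bond of the lactam. C7 is a methylene carbon with two hydrogens, set between C5 and C8. C8 is the stereocentre: it is bonded to C7 and N9 and carries one hydrogen and a cyanomethyl group, which places the cyano group one carbon away from the ring.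

C7-C5 and C8-N9 share no atom. They are opposite edges of the ring, and each joins an atom of one product to an atom of the other.

In methyl isocyanate, C5 bears two double bonds, one to N9 and one to its oxygen, and N9 bears that double bond and the methyl group. In the nitrile product, C7-C8 is the new alkene: C7 is a terminal methylene, and C8 bears one hydrogen and the cyanomethyl group and is a stereocentre no longer.

B3LYP-D3(BJ)/def2-SVP, gas phase, for energies, geometries and harmonic frequencies alike; in this class one molecule passes through the saddle point, and both barriers count from the reactant at its lowest located minimum. Added here is the change in zero-point energy, the energy that a molecule's vibrations keep even at absolute zero. A correction of -3.3 kcal/mol leads from 57.1 kcal/mol in electronic energy to 53.8 kcal/mol with zero-point energy. Four in five of 43 counted reactions of the class show a correction from -3.5 kcal/mol to -2.5 kcal/mol, median -3.3 kcal/mol. What to try on a further reaction of the class: take off 3.3 kcal/mol, allow a margin of 0.8 kcal/mol; at least four cases in five stayed inside that. Here: 53.8 kcal/mol with the median correction, 53.8 kcal/mol by the calculation: 0.0 kcal/mol apart, inside the margin.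

How often such an estimate holds was counted on some computed cases of the class; for further cases it may hold less often.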